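`C[CH:5]=[CH2:3].N[CH:7](N)[CH3:4]`

Bonds to make and break, C5-H7, C3-H4, H7-C7 and H4-C4, as drawn: `C[CH:5]=[CH2:3].N[CH:7](N)[CH3:4]>>N[C:7](N)=[CH2:4].C[CH2:5][CH3:3]`. The steps classed with this one are steps that start from two molecules, taken from a public data set and computed anew; they share one pattern of bonds with it: two carbon-hydrogen bonds form, two carbon-hydrogen bonds break, a carbon-carbon single bond becomes a double bond and a carbon-carbon double bond becomes a single bond. The sorting looks at the changing bonds and at which of them share an atom, at nothing beyond in the molecules; the members hold up to 10 non-hydrogen atoms.

Now my own read of this step. One molecule is propene, `C[CH:5]=[CH2:3]`: C5 bears the methyl group and one hydrogen, C3 is the methylene end, and C5-C3 is the double bond. Its partner is an ethane with two amino groups on one carbon, `N[CH:7](N)[CH3:4]`: C7 bears both amino groups and H7, and its neighbour C4 is a methyl carbon, bearing H4 and two further hydrogens. H7 changes partner from C7 to C5: H7-C7 breaks and C5-H7 forms. H4 changes partner from C4 to C3: H4-C4 breaks and C3-H4 forms. C5-C3 drops to a single bond. New in `[CH2:4]=[C:7](N)N` is the double bond C7-C4, with C7 bearing only its two amino groups and C4 now a methylene end. New in propane, `C[CH2:5][CH3:3]`, are the two carbon-hydrogen bonds, C5 now bearing two hydrogens and C3 now a methyl carbon. At the saddle point, C5, H7, C7, C4, H4 and C3 form a ring of six atoms.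

Both barriers count from the separated molecules, at B3LYP-D3(BJ)/def2-SVP in the gas phase, with geometries and harmonic frequencies of that level; in this class two molecules meet at the saddle point. The zero-point energy is the vibrational energy left at absolute zero; the saddle point's share less the starting point's is added to the electronic barrier. This step's barrier is 41.6 kcal/mol in electronic energy and 38.4 kcal/mol with zero-point energy: a correction of -3.2 kcal/mol. 74 of this class's steps give a median correction of -3.3 kcal/mol; their middle four fifths span -4.0 kcal/mol to -2.7 kcal/mol; the step told here lies inside that range. On a further step of the class take 3.3 kcal/mol off the electronic barrier and keep a margin of 0.7 kcal/mol: that held in at least four of five counted steps. What the median correction gives here, 38.3 kcal/mol, misses the computed 38.4 kcal/mol by 0.1 kcal/mol: inside the margin. This step's electronic barrier is better taken from ωB97M-V/def2-TZVP, which on the same geometries gives 52.7 kcal/mol.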